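Notes to self on `C/[CH:6]=[NH+:1]\[CH-:2]N.C[CH:9](C)O>>C[CH2:6][NH:1][CH:2](N)[C:9](C)(C)O`. Start with what sits where. In `C/[CH:6]=[NH+:1]\[CH-:2]N`, C6 carries a methyl group and one hydrogen and is drawn with a double bond to N1. N1 bears a hydrogen and the formal positive charge. C2, on the other side of N1, bears the formal negative charge, one hydrogen and an amino group. In `C[CH:9](C)O`, C9 carries two methyl groups, a hydroxyl group and H9.

Now the bookkeeping toward `C[CH2:6][NH:1][CH:2](N)[C:9](C)(C)O`. C9-H9 breaks. C9-C2 forms, so C2 ends up holding the carbon with the hydroxyl group and the two methyl groups. C6-H9 forms, which turns C6 into a methylene carbon of an ethyl group on N1. C6-N1 drops to a single bond. Both formal charges are gone in the product. All of this is written as one reaction step, and at the saddle point the reacting atoms C2, N1, C6, H9 and C9 form a ring of five atoms.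

The geometries come from B3LYP-D3(BJ)/def2-SVP in the gas phase; the other levels are single points on those same structures. The convention for everything below: energies are given in electronic energy at B3LYP-D3(BJ)/def2-SVP in the gas phase, unless something else is named, and a barrier is counted from the separated molecules.

How high is the climb at the geometry's own level? The saddle point comes with a 21.5 kcal/mol barrier in electronic energy above the separated molecules at B3LYP-D3(BJ)/def2-SVP in the gas phase.

What does the number become at the other levels? Taking them by name, the closest relative goes at the top of the list. There the calculation finds a 29.0 kcal/mol barrier in electronic energy above the separated molecules at B3LYP/def2-SVP//B3LYP-D3(BJ)/def2-SVP in the gas phase. As a shift, going from B3LYP-D3(BJ)/def2-SVP to B3LYP/def2-SVP//B3LYP-D3(BJ)/def2-SVP, in electronic energy in the gas phase, raises the barrier, counted from the separated molecules, by 7.5 kcal/mol.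

Next in line, the single points yield a 28.0 kcal/mol barrier in electronic energy above the separated molecules at M06-2X/def2-TZVP//B3LYP-D3(BJ)/def2-SVP in the gas phase. Against the geometry's own level, going from B3LYP-D3(BJ)/def2-SVP to M06-2X/def2-TZVP//B3LYP-D3(BJ)/def2-SVP, in electronic energy in the gas phase, raises the barrier, counted from the separated molecules, by 6.6 kcal/mol.

For the remaining level, the same structures give a 26.5 kcal/mol barrier in electronic energy above the separated molecules at ωB97M-V/def2-TZVP//B3LYP-D3(BJ)/def2-SVP in the gas phase. Written as a shift, going from B3LYP-D3(BJ)/def2-SVP to ωB97M-V/def2-TZVP//B3LYP-D3(BJ)/def2-SVP, in electronic energy in the gas phase, raises the barrier, counted from the separated molecules, by 5.1 kcal/mol.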